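`CCC/[C:7](C)=[S+:8]/[O-:2].CCOC(=O)[C:9]#[CH:5]`

C7 carries a methyl group and a propyl group and has no hydrogen; it is double-bonded to S8, and S8 holds O2. That is `CCC/[C:7](C)=[S+:8]/[O-:2]`. As drawn, S8 has the formal plus charge, O2 has the formal minus charge, and the propyl group stands trans to O2 across the double bond, with the methyl group cis to it. The partner is `CCOC(=O)[C:9]#[CH:5]`, with a triple bond between C5 and C9. C5 is the open end and carries one hydrogen. C9 carries the ethyl ester group, attached through its carbonyl carbon. So the two ends of the triple bond are different, and it matters which end goes where.

Note to self on the connectivity: C7 and O2 are the outer atoms of the three-atom chain, and C5 and C9 are the two carbons that span it. C7-C5 forms and O2-C9 forms in the same step, so the hydrogen-bearing carbon goes to the carbon with the two alkyl groups, and the ester-bearing carbon goes to oxygen. C7-S8 drops to a single bond, and C5-C9 drops to a double bond. The reacting atoms make a ring of five atoms at the transition state.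

The product is `CCC[C@:7]1(C)[S:8][O:2][C:9](C(=O)OCC)=[CH:5]1`, a five-membered ring that runs C7, S8, O2, C9, C5 and back to C7, with no formal charges left. Sulfur and oxygen are neighbours in the ring, and sulfur carries no substituent. C7 now has four single bonds, to the methyl group, the propyl group, S8 and C5, and it is a stereocentre, drawn here as one configuration. C9 holds the ester group, which is unchanged, and sits next to O2. C5 keeps its hydrogen and sits between C7 and C9, and the ring's one double bond joins C5 and C9.

As drawn, this reaction is a 1,3-dipolar cycloaddition of a sulfine (a thiocarbonyl oxide) to an alkyne; a card of that class is counted over 43 such reactions that we have computed ourselves, each with a path that joins its two ends; all of them are computed here along the path that bonds the substituted carbon of the alkyne to the oxygen end of the dipole, and vary in the group trans to the oxygen on the thiocarbonyl S-oxide's methyl-bearing carbon and in the group on the triple bond. Energies are electronic energies at ωB97M-V/def2-TZVP//B3LYP-D3(BJ)/def2-SVP in the gas phase; a barrier counts from the separated molecules. Eight of ten barriers of the card lie between 18.5 kcal/mol and 23.8 kcal/mol; the median is 21.2 kcal/mol. Tried on its own members, each left out in turn, the median of the others misses the calculated barrier by 1.7 kcal/mol on the mean; 60% of these estimates lie within two kcal/mol. Made without this reaction, the estimate is 21.0 kcal/mol. Its calculated barrier is 22.2 kcal/mol. Against the card's middle eight tenths this barrier lies inside the span. The estimate missed by 1.2 kcal/mol, too low; that is about as large as the card's mean error of 1.7 kcal/mol. At the saddle point, for C7-C5 the card's middle eight tenths run from 2.06 Å to 2.26 Å, the card's estimate is 2.13 Å, the calculated length 1.99 Å; for O2-C9 the card's middle eight tenths run from 2.08 Å to 2.44 Å, the card's estimate is 2.28 Å, the calculated length 2.44 Å. Judged by how far the bond changes have come, the transition state is early.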